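Note to self on this one step. The forecaster could see the structures, the bonds that change, the level and the medium, and could see no number of the calculation. The step as drawn: `C[Si](C)(C)[C:2]1=[CH:8][CH:4]=[CH:7][C@@:1]1(C)[CH:3]=O>>C[Si](C)(C)[C@@:2]1([CH:3]=O)[C:1](C)=[CH:7][CH:4]=[CH:8]1`. The ring has five carbons: C1, C2, C8, C4 and C7. On the left, C1 is the saturated ring carbon and bears the methyl group and the formyl group, whose carbon is C3. C2 carries the trimethylsilyl group and a double bond to C8, and a second double bond joins C4 and C7. On the right, C2 is the saturated carbon and bears the silyl and formyl groups, while C1 keeps its methyl group and has a double bond to C7. C4 and C8 are now double bonded. So C3-C1 breaks, C3-C2 forms, C1-C7 and C8-C4 rise to double bonds, and C2-C8 and C4-C7 drop to single bonds. As drawn, from left to right, this step is a [1,5]-sigmatropic shift of an acyl group around a cyclopentadiene ring.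

The forecaster reasoned that an acyl group should move around the ring readily. It reasoned that the carbonyl carbon could engage the ring pi system in a bridging transition state. The barrier was expected to stay under what a simple alkyl group would need. The forecaster argued that a silyl group should prefer the saturated ring position and an alkyl group the unsaturated one. The product should therefore be the more stable isomer, and the step should be exothermic. That should push the transition state toward the reactant side. The transition state was expected to be early. C3-C1 should be the shorter of the two partial bonds, and C3-C2 should still be long. The forecaster thought the silyl group on C2 would delay full bond formation.

Energies next, starting with the convention. Unless the sentence names something else, read every energy as electronic energy at ωB97M-V/def2-TZVP on geometries from B3LYP-D3(BJ)/def2-SVP in the gas phase and every barrier as measured from the minimum at the reactant end of the path. For this step the calculation arrives at a barrier that comes to 14.5 kcal/mol in electronic energy above the minimum at the reactant end of the path at ωB97M-V/def2-TZVP//B3LYP-D3(BJ)/def2-SVP in the gas phase. The blind forecast of 20.0 kcal/mol for the barrier in electronic energy above the minimum at the reactant end of the path at ωB97M-V/def2-TZVP//B3LYP-D3(BJ)/def2-SVP in the gas phase came out 5.5 kcal/mol too high. The energy of the whole step comes to a -2.3 kcal/mol reaction energy in electronic energy between the minima at the two ends of the path at ωB97M-V/def2-TZVP//B3LYP-D3(BJ)/def2-SVP in the gas phase.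

Geometry now. Take the breaking bond: the path opens with C3-C1 at 1.55 Å at the reactant end of the path, and the climb brings C3-C1 at 1.84 Å at the transition state. The forecast of 2.08 Å for C3-C1 came out 0.24 Å too long. The forming bond ends up as C3-C2 at 1.52 Å at the product end of the path, and on the way there the path passes through C3-C2 at 1.86 Å at the transition state. The forecast of 2.30 Å for C3-C2 came out 0.44 Å too long.

How far along are the bonds? By bond order is meant the Wiberg bond order in the IAO basis, by charge the IAO charge, at B3LYP-D3(BJ)/def2-SVP. At C3 the calculation shows a C3-C2 bond order of 0.46 at the transition state beside a C3-C1 bond order of 0.47. The ring bonds drawn single on the left show a C1-C7 bond order of 1.27 and a C8-C4 bond order of 1.44. Those drawn double on the left show a C2-C8 bond order of 1.30 and a C4-C7 bond order of 1.44. The migrating carbon C3 carries 0.27 e on C3 at the reactant end of the path, then 0.26 e on C3 at the transition state. The path runs in one stage, and along the path C3-C1 and C3-C2 change together. C3-C1 and C3-C2 are about equally far along at the transition state, with a synchronicity of 0.97 at the transition state. C3-C2 has covered 46% of the way to its product bond order at the transition state, and C3-C1 has covered 49% of the way to its product bond order. The two forming and breaking bonds have made 47% of their change in bond order on average. The blind forecast that the transition state would be early does not hold: this is a central transition state.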